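Which bonds are new in the step `C/[N+:5]([CH2-:2])=[CH:4]\C#N.C[Se][CH:3]=[CH2:1]>>C[Se][C@@H:3]1[C@@H:4](C#N)[N:5](C)[CH2:2][CH2:1]1`, and what stands at each reacting atom? On the left, a cyano group sits on C4 and a methyl group on N5, the atom between C4 and C2, while a methylseleno group sits on C3 of the other molecule. The step drawn here, read from left to right, is a 1,3-dipolar cycloaddition of an azomethine ylide to an alkene. The ylide is an open chain: N5 bears the formal positive charge and a double bond to C4, which also carries one hydrogen, and C2 is a methylene end with the formal negative charge. The alkene has its double bond between C3 and C1; C3 carries one hydrogen beside the selenium, and C1 is a methylene end. On the right stands one molecule, a saturated ring of five atoms: N5, C2, C1, C3 and C4. Two bonds form: C4-C3 joins the carbon bearing the cyano group to the carbon bearing the selenium, and C2-C1 joins the two methylene carbons. C3-C1 drops to a single bond. No bond breaks as drawn. N5 ends with three single bonds, to its methyl group, C2 and C4, and neither it nor C2 carries a formal charge. C3 and C4 are stereocentres in the product. The comparison is of electronic energies in the gas phase; reaction energies are differences between the separate, relaxed molecules of the two sides; both levels are run on one set of geometries, from B3LYP-D3(BJ)/def2-SVP. This step's reaction energy is -56.1 kcal/mol at B3LYP-D3(BJ)/def2-SVP and -64.0 kcal/mol at ωB97M-V/def2-TZVP: a shift of -7.9 kcal/mol. For this class (449 counted steps), the shift has a median of -6.9 kcal/mol, eight of ten from -8.5 kcal/mol to -5.0 kcal/mol; among those counted, this step lies inside that span. Given a further step of the class, take 6.9 kcal/mol off its reaction energy at B3LYP-D3(BJ)/def2-SVP to estimate the one at ωB97M-V/def2-TZVP; the margin is 1.9 kcal/mol, as far as that span reaches from the median; it is the shift's spread that the margin measures: how near either level comes to the true value is another matter. Worked on this step, -56.1 kcal/mol less 6.9 kcal/mol makes -63.0 kcal/mol, against -64.0 kcal/mol at ωB97M-V/def2-TZVP; the difference, 1.0 kcal/mol, is inside the margin.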